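`C[C:4](=O)[NH2:2].N[CH:1]=[O:3]`

Two bonds have to be made, N2-C1 and C4-O3, and one has to be given up: C4-N2 breaks. The partners are `C[C:4](=O)[NH2:2]` and `N[CH:1]=[O:3]`, and the product is `C[C:4](=O)[O:3][CH:1](N)[NH2:2]`.

What does each molecule bring? In the acetamide, C4 is the carbonyl carbon and N2 the amino nitrogen attached to it. In the formamide, C1 is the carbon of the formyl group and O3 its oxygen. The amino group leaves C4 and ends on C1, while O3 takes its place on C4. The C1-O3 link, drawn double at the start, drops to a single bond in the product. The product is thus an acetate ester whose oxygen carries a carbon with two amino groups.

How are these four atoms arranged when everything changes in the same step? At the saddle point the reacting atoms C1, N2, C4 and O3 form a ring of four atoms. That saddle point and the minima on both sides of it were optimised at B3LYP-D3(BJ)/def2-SVP in the gas phase; every other level enters as a single point on those structures.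

How high is the barrier, and from where is it counted? A convention is needed here: barriers are counted from the separated molecules; unless something else is named they are given in electronic energy, in the gas phase, at B3LYP-D3(BJ)/def2-SVP. At the geometry's own level the calculation finds a barrier in electronic energy above the separated molecules at B3LYP-D3(BJ)/def2-SVP in the gas phase that comes to 45.5 kcal/mol.

What remains when the dispersion term is left out? The single points then yield a barrier in electronic energy above the separated molecules at B3LYP/def2-SVP//B3LYP-D3(BJ)/def2-SVP in the gas phase that comes to 50.0 kcal/mol. Stated as a difference, at B3LYP-D3(BJ)/def2-SVP, in electronic energy, the D3(BJ) dispersion term lowers the barrier, counted from the separated molecules, by 4.5 kcal/mol.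

What do the two levels with the triple-zeta basis set give on the same structures? One of them returns a barrier in electronic energy above the separated molecules at M06-2X/def2-TZVP//B3LYP-D3(BJ)/def2-SVP in the gas phase that comes to 46.0 kcal/mol. For the other, the result is a barrier in electronic energy above the separated molecules at ωB97M-V/def2-TZVP//B3LYP-D3(BJ)/def2-SVP in the gas phase that comes to 46.0 kcal/mol.

How do these two stand against the level of the geometry? Taking them in the same order, set against B3LYP-D3(BJ)/def2-SVP, M06-2X/def2-TZVP//B3LYP-D3(BJ)/def2-SVP moves the barrier, counted from the separated molecules, by 0.5 kcal/mol, which counts as about the same, both in electronic energy in the gas phase. For the second of the pair, set against B3LYP-D3(BJ)/def2-SVP, ωB97M-V/def2-TZVP//B3LYP-D3(BJ)/def2-SVP moves the barrier, counted from the separated molecules, by 0.5 kcal/mol, which counts as about the same, both in electronic energy in the gas phase.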